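The forecaster saw the structures, the bonds that change, the level and the medium. It saw no number of the calculation. The reaction as drawn is `C#CO[CH:5](N)[OH:7]>>C#CO[C:5](N)=[O:7].[H][H]`. C5 bears the amino group, the oxygen of the ethynyloxy group, H5 and the hydroxyl oxygen O7, which carries H7. H7-H5 forms, C5-H5 and O7-H7 break, and C5-O7 rises to a double bond. At the transition state the reacting atoms C5, H5, H7 and O7 form a ring of four atoms.

The forecaster reasoned that this ring would be the main cost of the step. It argued that the two hydrogens would have to approach bonding distance while still bound to atoms lying too close for comfortable overlap. The forecaster thought the amino group would push electron density into C5 and make H5 more hydride-like. The same lone pair was expected to stabilise the developing carbonyl. The ethynyloxy group was thought to contribute less. The forecaster concluded that the substituents should lower the barrier somewhat, but the ring should keep it high. The forming H7-H5 bond was expected to be short already, stretched only modestly beyond the free hydrogen molecule. The O7-H7 bond should be clearly broken at that point. The forecaster concluded that the transition state would be late, with the new bond almost made and the old bonds substantially broken.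

How high is the climb? Barriers are counted from the minimum at the reactant end of the path; unless something else is named they are given in electronic energy, in the gas phase, at ωB97M-V/def2-TZVP//B3LYP-D3(BJ)/def2-SVP. With the saddle point and the minima on both sides kept as optimised at B3LYP-D3(BJ)/def2-SVP, the barrier in electronic energy above the minimum at the reactant end of the path in the gas phase comes to 72.8 kcal/mol at B3LYP-D3(BJ)/def2-SVP, 79.4 kcal/mol at M06-2X/def2-TZVP and 77.4 kcal/mol at ωB97M-V/def2-TZVP. The blind forecast of 72.0 kcal/mol for the barrier in electronic energy above the minimum at the reactant end of the path at ωB97M-V/def2-TZVP//B3LYP-D3(BJ)/def2-SVP in the gas phase was 5.4 kcal/mol too low. The step as drawn carries a reaction energy in electronic energy between the minima at the two ends of the path at ωB97M-V/def2-TZVP//B3LYP-D3(BJ)/def2-SVP in the gas phase that comes to 5.6 kcal/mol.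

The geometry comes next, starting with the new bond. The hydrogen molecule at the end of the step has H7-H5 at 0.76 Å at the product end of the path. The optimised saddle point has H7-H5 at 1.11 Å at the transition state. The forecast of 0.98 Å for H7-H5 was 0.13 Å too short. The hydroxyl bond starts from O7-H7 at 0.97 Å at the reactant end of the path, and the saddle point has O7-H7 at 1.23 Å at the transition state. The forecast of 1.32 Å for O7-H7 was 0.09 Å too long, which counts as a hit. The third bond in the ring runs from C5-H5 at 1.11 Å at the reactant end of the path to C5-H5 at 1.66 Å at the transition state.

The motion that crosses the saddle point is a vibration with a single imaginary frequency of 2344i cm-1. H7-H5 makes up 52% of the stretching of the three forming and breaking bonds in the imaginary mode, and O7-H7 makes up 39% of the stretching of the three forming and breaking bonds in the imaginary mode. C5-H5 makes up 9% of the stretching of the three forming and breaking bonds in the imaginary mode. Along the path the bonds change in one stage.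

What remains is the electronic state of the ring atoms and how far each bond has come. Here the charges are IAO charges and the bond orders are of Wiberg's kind, in the IAO basis, at B3LYP-D3(BJ)/def2-SVP. The calculation places a charge of 0.12 e on H5 at the reactant end of the path and a charge of -0.26 e on H5 at the transition state. Beside these stand a charge of 0.38 e on C5 at the reactant end of the path and a charge of 0.60 e on C5 at the transition state. The oxygen of the ring has a charge of -0.52 e on O7 at the reactant end of the path and a charge of -0.57 e on O7 at the transition state, and the hydroxyl hydrogen has a charge of 0.35 e on H7 at the reactant end of the path and a charge of 0.30 e on H7 at the transition state.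

The saddle point carries an H7-H5 bond order of 0.31, a C5-H5 bond order of 0.30 and an O7-H7 bond order of 0.35. The carbon-oxygen bond stands with a C5-O7 bond order of 1.21. In terms of progress, H7-H5 stands at 31% of its change in bond order. Of the two breaking bonds, C5-H5 stands at 67% of its change in bond order, and O7-H7 stands at 58% of its change in bond order. Across the ring, the three forming and breaking bonds have made 52% of their change in bond order on average. The blind forecast that the transition state would be late does not hold: this is a central transition state.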